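Begin with what the forecaster could see. It could see the structures of the two molecules, the bonds that change, the level and the medium; it could see no number from the calculation. So start with the drawings, as you would at the board. Partner A is `O=[C:1]=[CH:6]F`, which bears C1 and C6, and partner B is `CC(C)(C)[CH:7]=[O:9]`, which bears C7 and O9. C6 carries the fluorine, and C7 carries the tert-butyl group. Two bonds form, C6-C7 and C1-O9. C6-C1 drops to a single bond, and so does C7-O9. The product as drawn holds a four-membered ring.

What would you say from that alone? The forecaster reasoned that O9 would attack C1 at the start of the reaction. It reasoned that the fluorine on C6 would make C1 more electrophilic. It expected C1-O9 to be fairly well developed at the transition state and C6-C7 to stay long. It guessed a length for each forming bond from this picture of the attack. The forecaster reasoned that the tert-butyl group on C7 would raise the barrier somewhat. It thought that closing the four-membered ring would cost energy. The forecaster inferred a figure for the barrier from these two points. It concluded that one developed bond beside one long bond would make the transition state central.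

Now open the calculation. What kind of path do you get? The path runs in one stage. Take the carbon-carbon bond to begin with. The saddle point shows C6-C7 measuring 2.33 Å at the transition state. The forecast of 2.30 Å for C6-C7 was 0.03 Å too short, which counts as a hit. Now the carbon-oxygen bond: the same structure has C1-O9 measuring 1.88 Å. The forecast of 1.75 Å for C1-O9 was 0.13 Å too short, which counts as a hit. For scale, the finished ring has C6-C7 measuring 1.55 Å at the product end of the path and C1-O9 measuring 1.37 Å.

Lengths are one gauge, and bond orders are another. By bond order is meant the Wiberg bond order in the IAO basis, by charge the IAO charge, at B3LYP-D3(BJ)/def2-SVP. At the saddle point you read a bond order of 0.24 for C6-C7 at the transition state and a bond order of 0.35 for C1-O9. The two bonds on the other side of the change show a bond order of 1.38 for C6-C1 and a bond order of 1.48 for C7-O9. Counted along the path, C6-C7 stands at 25% of its change in bond order, and C1-O9 stands at 33% of its change in bond order. On average the two forming bonds stand at 29% of their change in bond order. The step as a whole carries a synchronicity of 0.87 at the transition state. And the look of the transition state? The blind forecast that the transition state would be central does not hold: this is an early transition state.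

Now turn to the energies, and fix the convention first: energies are given in enthalpy at ωB97M-V/def2-TZVP//B3LYP-D3(BJ)/def2-SVP in the gas phase, unless something else is named, and a barrier is counted from the complex of the two partners. Which pair of frontier orbitals faces the narrower gap? The gap from the HOMO of partner B to the LUMO of partner A at B3LYP-D3(BJ)/def2-SVP, 4.7 eV, is smaller than the gap from the HOMO of partner A to the LUMO of partner B at B3LYP-D3(BJ)/def2-SVP, 5.9 eV. What does it cost to bend the partners into the saddle-point geometry, and what comes back? Here is the account: the 16.6 kcal/mol of electronic energy to distort partner A, the 5.7 kcal/mol of electronic energy to distort partner B and the electronic interaction energy of -12.2 kcal/mol between them add up to the barrier of 10.1 kcal/mol in electronic energy above the separated molecules at B3LYP-D3(BJ)/def2-SVP in the gas phase. The whole step comes with a reaction energy of -37.3 kcal/mol in enthalpy between the minima at the two ends of the path at ωB97M-V/def2-TZVP//B3LYP-D3(BJ)/def2-SVP in the gas phase. That leaves the question you began with, how high the climb is. It comes out as a barrier of 17.8 kcal/mol in enthalpy above the complex of the two partners at ωB97M-V/def2-TZVP//B3LYP-D3(BJ)/def2-SVP in the gas phase. The blind forecast of 24.0 kcal/mol for the barrier in enthalpy above the complex of the two partners at ωB97M-V/def2-TZVP//B3LYP-D3(BJ)/def2-SVP in the gas phase was 6.2 kcal/mol too high.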